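Student: In `C[O:7][C@H:9](C)[C:2](N)(N)[CH3:4]>>C[O:7][C:2](N)(N)[CH:9](C)[CH3:4]`, how does the swap of the methoxy group and the methyl group across the central bond run, and how high is the climb?

Start with what is drawn. The reactant `C[O:7][C@H:9](C)[C:2]([CH3:4])(N)N` has two neighbouring carbons at its centre, C9 and C2. C9 bears the methoxy oxygen O7, a methyl group and a hydrogen. C2 bears two amino groups and the methyl carbon C4. In the product `C[O:7][C:2](N)(N)[CH:9](C)[CH3:4]` the oxygen O7 sits on C2, beside the two amino groups, and C4 sits on C9. Four bonds must change for that. C9-C4 forms and C2-O7 forms. C2-C4 breaks and C9-O7 breaks. The reacting atoms C9, O7, C2 and C4 make a ring of four atoms at the transition state.

What would one expect from the structures alone? A forecaster reasoned that the two amino groups make C2 the best place for positive charge, and it reasoned that the methoxy group supports such charge on C9 as well. The forecaster thought a methyl group a poor bridging group, whereas an alkoxy oxygen should bridge readily with its lone pair. It reasoned that the carbon-oxygen bond at C9 would therefore stretch first, and that the methyl group would migrate only once C9 had turned positive. The oxygen was expected to finish its bond to C2 at the end. The forecaster concluded that the path would run in two stages through one saddle point, with C9-O7 changing before C2-C4. The forecaster argued that moving so many heavy atoms and separating charge without a surrounding medium should be costly, yet the amino groups should keep the cost below that of swapping two alkyl groups. The transition state was expected to be central.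

Now walk along the computed path. Two conventions are needed for it: energies are given in electronic energy at B3LYP-D3(BJ)/def2-SVP in the gas phase, unless something else is named, and a barrier is counted from the minimum at the reactant end of the path. Also, the bond orders are of Wiberg's kind, in the IAO basis and the charges are IAO charges.

Look at the four-membered ring of reacting atoms on the climb, and at each of the four bonds in turn: at 24% of the stretch of the path in which the bonds change the electronic energy at B3LYP-D3(BJ)/def2-SVP in the gas phase is 79.0 kcal/mol above the minimum at the reactant end of the path, with C9-C4 at 2.26 Å (bond order 0.20), C2-O7 at 2.48 Å (0.03), C2-C4 at 2.17 Å (0.46), C9-O7 at 1.86 Å (0.53). Where does the top of the path come? The calculation finds that the transition state comes at 32% of the stretch of the path in which the bonds change. The height there is a barrier of 83.7 kcal/mol in electronic energy above the minimum at the reactant end of the path at B3LYP-D3(BJ)/def2-SVP in the gas phase. On the same geometries a second method gives a barrier of 89.6 kcal/mol in electronic energy above the minimum at the reactant end of the path at ωB97M-V/def2-TZVP//B3LYP-D3(BJ)/def2-SVP in the gas phase. As to the height, the blind forecast of 40.0 kcal/mol for the barrier in electronic energy above the minimum at the reactant end of the path at B3LYP-D3(BJ)/def2-SVP in the gas phase came out 43.7 kcal/mol too low. About the place of the saddle point: the blind forecast that the transition state would be central holds: judged by how far the bond changes have come, the transition state is central.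

Next, ask whether the four bonds change as one group or in sequence. For the two bonds of the oxygen, along the path C9-O7 changes before C2-O7. The methyl transfer can be set against the new bond of the oxygen in the same way: along the path C2-O7 lags behind C9-C4. For the two breaking bonds, the blind forecast that C9-O7 would change before C2-C4 along the path has the numbers leaning against it: on the climb they put C2-C4 ahead, though not by enough on every measure for a firm call. The forecast that the path would run in two stages does not hold: the path runs in one stage.

What remains is the product end of the path. Watch how C4 stands to C9 there and how O7 stands to C2: at 100% of the stretch of the path in which the bonds change the electronic energy at B3LYP-D3(BJ)/def2-SVP in the gas phase is 7.0 kcal/mol above the minimum at the reactant end of the path, with C9-C4 at 1.53 Å (bond order 1.01), C2-O7 at 1.68 Å (0.69), C2-C4 at 2.57 Å (0.00), C9-O7 at 2.44 Å (0.01).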